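Two bonds are at stake in `c1c(ccc(c1)OC)-c1c(C[N:3]2CCCCC2)nc2scc(n12)C(=O)O.C=C[CH2:6][Br:5]>>c1cc(-c2n3c(csc3nc2C[N+:3]2([CH2:6]C=C)CCCCC2)C(O)=O)ccc1OC.[Br-:5]`: N3-C6 and C6-Br5. N3-C6 forms and C6-Br5 breaks. As drawn, the step is a halide displacement at carbon by a tertiary amine. In the substrate, N3 is a ring nitrogen with three carbon neighbours; in the allyl bromide, C6 is the methylene carbon that carries Br5. In the product, N3 has four carbon neighbours and a formal positive charge, and Br5 stands alone as bromide with a formal negative charge. The acid group and the methoxy group are the same on both sides.

A chemist who wants one figure for this step has three things to ask. How high is the barrier? What becomes of that figure when the energy is of another kind? And from what zero is it counted?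

To put figures on this: barriers start from the isolated molecules, as gas-phase electronic energy, unless noted. Both energies and geometries were obtained with OrbMol v2 (a neural network potential). This step has a barrier of 14.0 kcal/mol in electronic energy above the isolated molecules. The path was followed from a single starting conformer.

The next kind of energy here is free energy. The treatment of low modes after Grimme gives each vibration an entropy between that of a harmonic oscillator and that of a free rotor, the softer the vibration the closer to the rotor, while zero-point energy and enthalpy stay harmonic. For this step, in free energy (low modes after Grimme, 298 K, 1 atm), the barrier from the separate molecules is 16.2 kcal/mol above its value in electronic energy. The step then carries a barrier of 30.2 kcal/mol in free energy above the isolated molecules.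

Now the zero. The two molecules can be counted apart, or as the pair they form on contact. The electronic barrier is 8.4 kcal/mol higher from the partners' complex than from the separate molecules. On that count the step has a barrier of 22.4 kcal/mol in electronic energy above the complex of the two partners. The free-energy figure on the same count is a barrier of 24.1 kcal/mol in free energy above the partners' complex. The potential was built to copy ωB97M-V/def2-TZVPD.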